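Before any number, what can actually be read off the drawings? Take the cyanomethyl member as drawn: `C=C/[CH:5]=[N+:1](/C)[CH2-:2].C[C:8]#[C:4]CC#N>>C=C[C@H:5]1[N:1](C)[CH2:2][C:4](CC#N)=[C:8]1C`. In one partner, `C=C/[CH:5]=[N+:1](/C)[CH2-:2]`, a vinyl group sits on C5 and a methyl group on N1, and C2 is a methylene end. In the other, the alkyne `C[C:8]#[C:4]CC#N`, a methyl group sits on C8 and the cyanomethyl group on C4.

Which bonds have to change? Two bonds form, C5-C8 and C2-C4, and the reacting atoms C5, N1, C2, C4 and C8 form a ring of five atoms at the transition state. C5-N1 drops to a single bond. C8-C4, drawn triple in the alkyne, stands as a double bond in the product. All five members share these bonds and this ring.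

What differs, then? One place: the group on C4, the atom that takes up the new bond from C2. C8 carries its methyl group in every member. The other four alkynes are `C[C:8]#[C:4]c1ncco1` for oxazol-2-yl, `C[C:8]#[C:4]C(F)F` for difluoromethyl, `C[C:8]#[C:4]c1ccoc1` for 3-furyl and `C[C:8]#[C:4]c1ccco1` for 2-furyl. As drawn they fall into two groups. In the cyanomethyl and difluoromethyl members a saturated carbon stands on C4, and that carbon carries the cyano group or two fluorine atoms. In the oxazol-2-yl, 3-furyl and 2-furyl members a ring carbon stands directly on C4. In the 2-furyl member that ring carbon is bonded to the ring oxygen, in the oxazol-2-yl member to the ring oxygen and the ring nitrogen, and in the 3-furyl member to two ring carbons.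

Does this split into groups show up in the barriers? That has to be looked at, and the terms come here: the level is ωB97M-V/def2-TZVP//B3LYP-D3(BJ)/def2-SVP in the gas phase, the energies are given in electronic energy and a barrier is counted from the complex of the two partners, unless something else is named. How low do the barriers reach? The lowest barrier in electronic energy above the complex of the two partners at ωB97M-V/def2-TZVP//B3LYP-D3(BJ)/def2-SVP in the gas phase in the series is 5.7 kcal/mol, for the difluoromethyl member. What of one member from each group, side by side? The barrier in electronic energy above the complex of the two partners at ωB97M-V/def2-TZVP//B3LYP-D3(BJ)/def2-SVP in the gas phase for the cyanomethyl member, 8.2 kcal/mol, and that for the oxazol-2-yl member, 7.5 kcal/mol, are about the same. Within the furyl pair the point of attachment differs, and the barrier in electronic energy above the complex of the two partners at ωB97M-V/def2-TZVP//B3LYP-D3(BJ)/def2-SVP in the gas phase for the 3-furyl member, 9.2 kcal/mol, is higher than that for the 2-furyl member, 7.4 kcal/mol.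

How far has the reaction come at these saddle points? The terms for that question need fixing too: charges are IAO charges and bond orders are Wiberg bond orders in the IAO basis, at B3LYP-D3(BJ)/def2-SVP. The transition state is early in all five members. Take one case: C5-C8 has covered 16% of the way to its product bond order at the transition state of the difluoromethyl member, and C2-C4 has covered 24% of the way to its product bond order. Beside it stands the 3-furyl case: C5-C8 has covered 19% of the way to its product bond order at the transition state of the 3-furyl member, and C2-C4 has covered 25% of the way to its product bond order.

Two cases settle nothing for a series of five. Which quantity changes from member to member along with the barrier? Start with the distance C5-C8 at the transition state. The optimised structures have C5-C8 at 2.66 Å at the transition state of the cyanomethyl member, C5-C8 at 2.63 Å at the transition state of the oxazol-2-yl member and C5-C8 at 2.65 Å at the transition state of the difluoromethyl member. The other two have C5-C8 at 2.55 Å at the transition state of the 3-furyl member and C5-C8 at 2.60 Å at the transition state of the 2-furyl member.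

Among the five members, in every pair that differs in both, the lower barrier in electronic energy above the complex of the two partners at ωB97M-V/def2-TZVP//B3LYP-D3(BJ)/def2-SVP in the gas phase goes with the longer C5-C8 distance at the transition state; in two further pairs the barrier differs though that distance does not.

Now the charge on C4 in the same five structures. Three of them carry a charge of -0.10 e on C4 at the transition state of the cyanomethyl member, a charge of -0.13 e on C4 at the transition state of the oxazol-2-yl member and a charge of -0.15 e on C4 at the transition state of the difluoromethyl member. The other two carry a charge of -0.10 e on C4 at the transition state of the 3-furyl member and a charge of -0.12 e on C4 at the transition state of the 2-furyl member.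

Among the five members, in every pair that differs in both, the lower barrier in electronic energy above the complex of the two partners at ωB97M-V/def2-TZVP//B3LYP-D3(BJ)/def2-SVP in the gas phase goes with the more negative charge on C4 at the transition state; in two further pairs the barrier differs though that charge does not.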